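The reaction is `CC[C:1]#[N+:3][O-:4].O=C/[CH:7]=[CH:6]/C(F)(F)F>>CC[C:1]1=[N:3][O:4][C@H:6](C(F)(F)F)[C@H:7]1C=O`. In `CC[C:1]#[N+:3][O-:4]` the carbon C1 bears an ethyl group and is joined through N3 to O4, which is drawn with a negative formal charge beside a positive N3. In `O=C/[CH:7]=[CH:6]/C(F)(F)F` the alkene carbon C7 bears the aldehyde group and C6 bears the trifluoromethyl group.

Which bonds must change? C1-C7 forms and O4-C6 forms. The triple bond C1-N3 drops to a double bond, and the double bond C7-C6 drops to a single bond. The product `CCC1=NO[C@H](C(F)(F)F)[C@H]1C=O` holds a ring of five atoms.

How high would the climb be, judged from the structures alone? The forecaster reasoned that the aldehyde group and the trifluoromethyl group should leave the alkene with a low-lying empty orbital, so that its interaction with the filled orbital of the dipole should ease the approach. The forecaster thought that the size of the trifluoromethyl group on C6 would work against this. It reasoned that the ethyl group would count for next to nothing either way.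

What would the reaction energy be? The forecaster argued that two pi bonds would be traded for two sigma bonds, and that the new ring should be a relaxed one, so that much energy should be released.

An energy needs its convention: the level is ωB97M-V/def2-TZVP//B3LYP-D3(BJ)/def2-SVP in the gas phase and the energies are given in electronic energy, unless something else is named; a barrier is counted from the separated molecules. For the saddle point, whose reacting atoms form a ring of five atoms and whose aldehyde carbonyl group is turned s-trans to the reacting double bond, the calculation finds a barrier of 7.0 kcal/mol in electronic energy above the separated molecules at ωB97M-V/def2-TZVP//B3LYP-D3(BJ)/def2-SVP in the gas phase. On the height of that climb, the blind forecast of 12.0 kcal/mol for the barrier in electronic energy above the separated molecules at ωB97M-V/def2-TZVP//B3LYP-D3(BJ)/def2-SVP in the gas phase was 5.0 kcal/mol too high.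

The two sides of the reaction are separated by a reaction energy of -47.3 kcal/mol in electronic energy between the separate, relaxed molecules of the two sides at ωB97M-V/def2-TZVP//B3LYP-D3(BJ)/def2-SVP in the gas phase. The blind forecast of -44.0 kcal/mol for the reaction energy in electronic energy between the separate, relaxed molecules of the two sides at ωB97M-V/def2-TZVP//B3LYP-D3(BJ)/def2-SVP in the gas phase was 3.3 kcal/mol too high.

What does the same saddle point give in other kinds of energy? With the vibrations at rest counted in, going from electronic energy to electronic energy with zero-point energy at B3LYP-D3(BJ)/def2-SVP in the gas phase moves the barrier, counted from the separated molecules, by 0.9 kcal/mol, which counts as about the same. One kind further on, going from electronic energy to enthalpy at B3LYP-D3(BJ)/def2-SVP in the gas phase moves the barrier, counted from the separated molecules, by 0.2 kcal/mol, which counts as about the same.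

Next comes the free energy, and here going from electronic energy to free energy (harmonic, 1 atm) at B3LYP-D3(BJ)/def2-SVP in the gas phase raises the barrier, counted from the separated molecules, by 14.0 kcal/mol. The computed result is a barrier of 21.1 kcal/mol in free energy (harmonic, 1 atm) above the separated molecules at ωB97M-V/def2-TZVP//B3LYP-D3(BJ)/def2-SVP in the gas phase. With the low modes treated separately, the same climb appears as a barrier of 21.8 kcal/mol in free energy (low modes after Grimme, 1 atm) above the separated molecules at ωB97M-V/def2-TZVP//B3LYP-D3(BJ)/def2-SVP in the gas phase.

What remains is the standard state. The standard state of a free energy for dissolved species is a fixed concentration of one mole per litre for every species, in place of a fixed gas pressure. With the harmonic treatment the saddle point then stands at a barrier of 19.2 kcal/mol in free energy (harmonic, 1 M) above the separated molecules at ωB97M-V/def2-TZVP//B3LYP-D3(BJ)/def2-SVP in the gas phase, and the other treatment yields a barrier of 19.9 kcal/mol in free energy (low modes after Grimme, 1 M) above the separated molecules at ωB97M-V/def2-TZVP//B3LYP-D3(BJ)/def2-SVP in the gas phase.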